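`[H]/N=[C:6](/C)[C@H:5](C)[N:2]=[C:1]=O`

Begin with the ring of four reacting atoms at the saddle point: C1, N2, C6 and C5, which you can find in this reaction: `[H]/N=[C:6](/C)[C@H:5](C)[N:2]=[C:1]=O>>[H]/N=[C:6](/C)[N:2]1[C:1](=O)[C@H:5]1C`. The bonds that change in this step: a carbon-carbon bond forms, a carbon-nitrogen bond forms, a carbon-carbon bond breaks and a carbon-nitrogen double bond becomes a single bond; the members of its class, steps that start from one molecule, drawn from a public data set and recomputed here, share this pattern. Membership goes by the changing bonds and by which of them share an atom, not by what else the molecule bears; the largest member has 10 non-hydrogen atoms. What do you have on the left? One open-chain molecule, with an isocyanate group and an imine carbon attached to the same carbon atom. That atom is C5, a stereocentre: it bears a hydrogen, a methyl group, N2 and C6. N2 is doubly bonded to C1, and C1 is doubly bonded to its oxygen. And C6? It bears a methyl group and a double bond to a nitrogen that carries a hydrogen. Which bonds change between these atoms? C5-C6 breaks and C6-N2 forms, so the imine carbon ends up on N2. C5-C1 forms, and N2-C1 drops to a single bond. What is new on the right? A three-membered ring of N2, C1 and C5. C1 is now a ring carbonyl carbon, N2 has three bonds to carbon, and C5 bears C1 where C6 stood. One level throughout, B3LYP-D3(BJ)/def2-SVP, gas phase, geometries and harmonic frequencies included; in this class one molecule passes through the saddle point; each barrier is taken from the minimum at the reactant end of the path. At absolute zero the vibrations still hold energy, the zero-point energy; its change up to the saddle point corrects the electronic barrier. This step has an electronic barrier of 89.7 kcal/mol; with zero-point energy it stands at 87.0 kcal/mol: a correction of -2.7 kcal/mol. Over 99 counted steps of the class: a median correction of -2.4 kcal/mol, -3.3 kcal/mol to -1.5 kcal/mol for four in five; this step's correction lies inside that range. Taking 2.4 kcal/mol off the electronic barrier of each of these steps gave the one with zero-point energy to within 0.9 kcal/mol in at least four cases in five: the margin to keep. Here: 87.3 kcal/mol with the median correction, 87.0 kcal/mol by the calculation: 0.3 kcal/mol apart, inside the margin.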